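Before anything is claimed, what does the drawing actually say? Start from it: `C[C@H]1[C@H](C(F)(F)F)[C@H:9]2[CH:1]=[N:8][C@@H:3]1[N:2]=[N:4]2>>C[C@H]1[C@H](C(F)(F)F)[CH:9]=[CH:1][N:8]=[CH:3]1.[N:4]#[N:2]`. C9 is bonded to N4, to C1 and to the carbon that bears the trifluoromethyl group. C3 is bonded to N2, to N8 and to the carbon that bears the methyl group. Neither substituent stands on an atom of a breaking bond; each stands one atom away. C1 and N8 share a double bond in the reactant.

As drawn, from left to right, this step is a retro-Diels-Alder loss of dinitrogen from the bridged adduct of an azine and an alkene or allene.

Which bonds must change? C9-N4 and N2-C3 break in the same step. C9-C1 rises to a double bond, C3-N8 rises to a double bond, and N8-C1 drops to a single bond. N4-N2 becomes the triple bond of dinitrogen.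

What could be expected from the structures alone? One would expect both carbon-nitrogen bonds to lengthen in concert. The forecaster argued that the imine bond should spread the moving electrons along its bridge and ease the saddle point. The forecaster thought the trifluoromethyl group should raise the barrier slightly. The forecaster judged that the new ring would offer a smaller driving force than a fully conjugated heterocycle. It expected the new triple bond and the opening of the cage to make the step strongly downhill all the same.

So how high is the barrier, and measured how? Energies are given in electronic energy at ωB97M-V/def2-TZVP//B3LYP-D3(BJ)/def2-SVP in the gas phase and a barrier is counted from the reactant at its lowest located minimum, unless something else is named. The calculation finds a barrier of 11.5 kcal/mol at ωB97M-V/def2-TZVP//B3LYP-D3(BJ)/def2-SVP in the gas phase, in electronic energy, above the reactant at its lowest located minimum.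

The blind forecast of 27.0 kcal/mol for the barrier in electronic energy above the reactant at its lowest located minimum at ωB97M-V/def2-TZVP//B3LYP-D3(BJ)/def2-SVP in the gas phase lies 15.5 kcal/mol over the calculated value.

Does that figure depend on the starting point of the count? The minimum at the reactant end of the path is a start of its own, and it gives a barrier of 11.5 kcal/mol at ωB97M-V/def2-TZVP//B3LYP-D3(BJ)/def2-SVP in the gas phase, in electronic energy, above the minimum at the reactant end of the path.

What happens when the structures stay and the level changes? Keeping the structures of the saddle point and of the minima on both sides as B3LYP-D3(BJ)/def2-SVP gave them, the barrier in electronic energy above the reactant at its lowest located minimum in the gas phase is 7.9 kcal/mol at B3LYP-D3(BJ)/def2-SVP, 7.4 kcal/mol at B3LYP/6-31G(d), 11.8 kcal/mol at PBE0-D3(BJ)/def2-SVP, 13.0 kcal/mol at ωB97X-D/def2-SVP and 11.5 kcal/mol at ωB97M-V/def2-TZVP.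

How far does each level stand from the one that supplied the geometries? With B3LYP-D3(BJ)/def2-SVP as the reference, B3LYP/6-31G(d)//B3LYP-D3(BJ)/def2-SVP moves the barrier, counted from the reactant at its lowest located minimum, by no more than 0.5 kcal/mol, in electronic energy in the gas phase: the two values count as about the same. With B3LYP-D3(BJ)/def2-SVP as the reference, PBE0-D3(BJ)/def2-SVP//B3LYP-D3(BJ)/def2-SVP gives a barrier, counted from the reactant at its lowest located minimum, that is 3.9 kcal/mol higher, in electronic energy in the gas phase. With B3LYP-D3(BJ)/def2-SVP as the reference, ωB97X-D/def2-SVP//B3LYP-D3(BJ)/def2-SVP gives a barrier, counted from the reactant at its lowest located minimum, that is 5.1 kcal/mol higher, in electronic energy in the gas phase.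

Where does the step lead? The path closes with a -35.7 kcal/mol reaction energy at ωB97M-V/def2-TZVP//B3LYP-D3(BJ)/def2-SVP in the gas phase, in electronic energy, between the minima at the two ends of the path. A second figure is a -33.6 kcal/mol reaction energy at B3LYP-D3(BJ)/def2-SVP in the gas phase, in electronic energy, between the minima at the two ends of the path. The separated species give a -34.7 kcal/mol reaction energy at ωB97M-V/def2-TZVP//B3LYP-D3(BJ)/def2-SVP in the gas phase, in electronic energy, between the separate, relaxed molecules of the two sides.

The blind forecast of -32.0 kcal/mol for the reaction energy in electronic energy between the separate, relaxed molecules of the two sides at ωB97M-V/def2-TZVP//B3LYP-D3(BJ)/def2-SVP in the gas phase lies 2.7 kcal/mol over the calculated value.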